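What barrier does the calculation give for the step `N#C[C:2]1=[C:7](C#N)[C@@H:8]2[CH2:1][CH2:3][C@H:10]1[CH:9]=[C:5]2c1ccc(F)cc1>>N#C[c:2]1[c:7](C#N)[cH:8][c:5](-c2ccc(F)cc2)[cH:9][cH:10]1.[CH2:1]=[CH2:3]`, and what is to be allowed for on a next step of its class?

C8-C1 and C10-C3 have to be broken, and what has to be made is double-bond character in C1-C3 and in the ring bonds C8-C7, C8-C5, C2-C10 and C10-C9. As drawn, from left to right, this step is a retro-Diels-Alder loss of an alkene from a bicyclooctadiene to an arene.

The reactant `N#C[C:7]1=[C:2](C#N)[C@@H:10]2[CH:9]=[C:5](c3ccc(F)cc3)[C@H:8]1[CH2:1][CH2:3]2` has two bridgehead carbons, C8 and C10, each bearing one hydrogen and linked to each other by three bridges of two carbons each. One bridge is the saturated pair C1 and C3, two methylene groups joined by a single bond, with C1 on C8 and C3 on C10. Another bridge is the double bond C7-C2, with C7 on C8 and C2 on C10, and each of these two alkene carbons carries a cyano group. The remaining bridge is the double bond C9-C5, with C5 on C8 and C9 on C10; C5 carries a para-fluorophenyl group and C9 carries one hydrogen. All the substituents of the molecule therefore stand on the two unsaturated bridges, and the saturated bridge carries hydrogen alone.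

The saturated bridge departs as ethene, `C=C`. New in `N#C[c:2]1[cH:10][cH:9][c:5](-c2ccc(F)cc2)[cH:8][c:7]1C#N` is the benzene ring made of C2, C7, C8, C5, C9 and C10, in which the two cyano groups stand on neighbouring carbons, the para-fluorophenyl group stands on C5, para to C2, and C8, C9 and C10 each bear one hydrogen.

Both barriers are electronic energies in the gas phase, counted from the reactant at its lowest located minimum, on geometries from B3LYP-D3(BJ)/def2-SVP. +3.1 kcal/mol: by so much this step's barrier moves from M06-2X/def2-TZVP, 33.6 kcal/mol, to ωB97M-V/def2-TZVP, 36.7 kcal/mol. The class's own record, 112 steps computed alike: a median move of +3.2 kcal/mol, eight of ten from +2.9 kcal/mol to +3.5 kcal/mol: this step lies inside that span. The barrier at M06-2X/def2-TZVP with the class's median added came within 0.3 kcal/mol of the barrier at ωB97M-V/def2-TZVP in eight of ten or more of these steps: allow for as much on a next step of the class. For this step too the sum came within the allowance: 36.8 kcal/mol, 0.1 kcal/mol from its barrier at ωB97M-V/def2-TZVP; with nothing added the two barriers lie 3.1 kcal/mol apart; this step is one of the 112 steps counted.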